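`[Pd+:5]([c:2]1nc2c(cccc2)cc1-c1nc2n(ccs2)c1NC(C)(C)C)(<-[OH:1][B-:6]1([c:3]2ccc(cc2)F)OCCO1)<-[P:4](C(C)(C)C)(C(C)(C)C)C`

Next to the metal in this coupling sit a quinoline ring, bonded through C2, a phosphorus donor, P4, and a hydroxyl oxygen, O1, which gives both electrons to Pd5 while it stays bonded to B6. Here is the step: `[Pd+:5]([c:2]1nc2c(cccc2)cc1-c1nc2n(ccs2)c1NC(C)(C)C)(<-[OH:1][B-:6]1([c:3]2ccc(cc2)F)OCCO1)<-[P:4](C(C)(C)C)(C(C)(C)C)C>>[Pd:5]([c:2]1c(-c2c(n3ccsc3n2)NC(C)(C)C)cc2ccccc2n1)([c:3]1ccc(cc1)F)(<-[OH:1][B:6]1OCCO1)<-[P:4](C(C)(C)C)(C(C)(C)C)C`. OrbMol v2, a neural network potential, gave the structures and energies. The quinoline carries, on the carbon beside C2, a fused imidazole and thiazole pair, and that pair bears a tert-butylamino group. Pd5 carries di-tert-butylmethylphosphine through P4. B6 holds O1, the oxygens of a ring built from ethylene glycol, and a para-fluorophenyl group through C3. The drawing puts a plus charge on Pd5 and a minus charge on B6, and both charges are gone at the end. The step is an aryl transfer from boron to palladium (a transmetalation). The fluorophenyl group is the one that moves, and the quinoline stays on the metal throughout. C3 leaves B6 for Pd5.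

The drawing leaves some things open. How far along is each bond at the saddle point? Does O1 stay on the metal as the aryl group crosses over? Which atoms face each other around Pd5? How much energy does the crossing take?

At the saddle point Pd5-C3 comes to 2.16 Å; it is 2.42 Å at the start and 2.05 Å at the end. C3-B6 is 1.63 Å at the start and 2.01 Å at the saddle point. Pd5-O1 goes from 2.15 Å at the start to 2.18 Å at the saddle point, and Pd5-C2 is 1.96 Å at all three points. The angle C3-Pd5-O1 reads 79° at the saddle point, against 67° at the start and 87° at the end. The total of the angles between the oxygens at B6 goes from 324° at the start to 341° at the saddle point and to 360° at the end. At the saddle point the four atoms on Pd5 pair off, C3 across from P4 and O1 across from C2. No further arrangement of the groups round palladium was computed. That leaves the energies of this one path to read. The measure is electronic energy in the gas phase, the zero the start. The crossing takes a climb of 12.9 kcal/mol to the saddle point. Only one starting conformer was followed. Start and end differ by 0.1 kcal/mol and count as level. The potential imitates ωB97M-V/def2-TZVPD.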